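One reactant, `CC(C)(C/[CH:7]=[N:8]/[H])[CH:3]=[O:11]`, and two channels out of it. The reactant is a carbon bearing two methyl groups, an aldehyde group and a methylene, and that methylene is bonded to an imine carbon with a hydrogen on its nitrogen. What differs between the channels is which of these bonds change.

Channel 2 touches bonds to hydrogen and keeps the carbon skeleton whole, one molecule on each side: `CC(C)(C/[CH:7]=[N:8]/[H])[CH:3]=[O:11]>>CC(C)(C[C:7]#[N:8])[CH2:3][OH:11]`. In the reactant H7 is bonded to C7 and H8 to N8; in the product the former H7 is bonded to C3 and the former H8 to O11. C3-H7 and O11-H8 form, C7-H7 and N8-H8 break. C7-N8 rises to a triple bond and C3-O11 drops to a single bond: the imine group has become a cyano group, the aldehyde an alcohol.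

Channel 1 leaves every bond to hydrogen alone and breaks the skeleton into two molecules: `[H]/N=[CH:7]/[CH2:9][C:1](C)(C)[CH:3]=O>>C[C:1](C)=[CH2:9].[H]/N=[CH:7]/[CH:3]=O`. C3-C7 forms, C1-C3 and C9-C7 break, and C1-C9 rises to a double bond. The product side is `[CH2:9]=[C:1](C)C`, which holds C1 and C9, and `[H]/N=[CH:7]/[CH:3]=O`, which holds C3 and C7.

By bond order is meant the Wiberg bond order in the IAO basis, by charge the IAO charge, at B3LYP-D3(BJ)/def2-SVP on the data set's geometries.

Open questions, then. How high is the barrier of each channel, and how do the two compare? How do the reaction energies compare, one molecule on the product side against two? In channel 2, do the two bonds on H7 stand level with each other, and the two on H8, and how do the two hydrogens compare? In channel 1, how does C1-C3 stand beside the other two bonds that change?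

Channel 2 has a ring at its transition state: the reacting atoms C3, H7, C7, N8, H8 and O11 make six. The optimised structure has 1.33 Å for C3-H7 and 1.46 Å for O11-H8 and 1.38 Å for C7-H7 and 1.16 Å for N8-H8 at the transition state of channel 2. Channel 1 has a ring of four reacting atoms at its transition state: C1, C3, C7 and C9. Here the calculation has 1.80 Å for C3-C7 and 1.74 Å for C1-C3 and 2.11 Å for C9-C7 at the transition state of channel 1.

Now the energies. Barriers are counted from the reactant as the data set optimised it on its own; unless something else is named they are given in electronic energy, in the gas phase, at B3LYP-D3/TZVP. The energies are the RGD1 data set's own, at B3LYP-D3/TZVP; the set assigned each saddle point to its reaction with a trained classifier and reports no path followed from any of them at a DFT level; bond orders and charges are ours, at B3LYP-D3(BJ)/def2-SVP on the data set's geometries. Setting the two barriers side by side, going from channel 1 to channel 2 lowers the barrier in electronic energy at B3LYP-D3/TZVP in the gas phase (above the reactant as the data set optimised it on its own) by 16.6 kcal/mol, from 81.5 kcal/mol to 64.9 kcal/mol. Channel 2 has the lower barrier of the two channels told here.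

Next, the energies of the two sides. The reaction energy in electronic energy at B3LYP-D3/TZVP in the gas phase (between the molecules of the two sides, each as the data set optimised it on its own) on channel 1, 22.7 kcal/mol, is higher than that on channel 2, -9.9 kcal/mol.

Back to the saddle point of channel 2, with the two bonds on H7 and the two on H8. At the transition state of channel 2, C7-H7 and C3-H7 are about equally far along, and N8-H8 and O11-H8 are about equally far along at the transition state of channel 2. Comparing across the two hydrogens, at the transition state of channel 2, O11-H8 is less advanced than C3-H7, and at the transition state of channel 2, N8-H8 is less advanced than C3-H7. Set against C7-H7: at the transition state of channel 2, O11-H8 is less advanced than C7-H7, and at the transition state of channel 2, N8-H8 is less advanced than C7-H7.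

Then the four-atom ring of channel 1, and C1-C3 beside the other two bonds that form or break there. At the transition state of channel 1, C1-C3 is less advanced than C3-C7, and at the transition state of channel 1, C9-C7 is further along than C1-C3.

What about the charges on C3 and C7, the two carbons with changing bonds in both channels? The calculation places C3 with a charge of 0.10 e at the transition state of channel 2 and C7 with a charge of 0.16 e. Beside them stand C3 with a charge of 0.20 e at the transition state of channel 1 and C7 with a charge of 0.00 e.

Last, on position: the transition state is central in both channels.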